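Given only `CS[C:3](=[S:2])[O:7][C@@:9]1(C(F)(F)F)CCCC[CH2:4]1>>CS[C:3]([SH:2])=[O:7].FC(F)(F)[C:9]1=[CH:4]CCCC1`, the forecaster reasoned that the thiocarbonyl sulfur S2 should act as an internal base and take H4 from C4. The step drawn here, read from left to right, is a Chugaev elimination.

What does the drawing fix by itself? On the left, O7 links C9 to C3, and C3 carries S2 as a thiocarbonyl sulfur and also a methylthio group. C9 lies in the carbocycle and bears the trifluoromethyl group, and its ring neighbour C4 bears H4. Three bonds are drawn as changing: H4-S2 forms, while H4-C4 and C9-O7 break. On the right, C4-C9 rises to a double bond, O7-C3 rises to a double bond and C3-S2 drops to a single bond. The reacting atoms H4, S2, C3, O7, C9 and C4 form a ring of six atoms at the transition state.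

What remains open is how hard this is and what the saddle point looks like. The forecaster judged that a tertiary C9 would normally ease the step. It reasoned that the trifluoromethyl group should resist positive character at C9 and push the barrier above an ordinary tertiary case. The forecaster expected C9-O7 to be stretched but unbroken because the trifluoromethyl group would discourage a late cation-like cleavage. It pictured H4 in transit between C4 and S2, with H4-C4 clearly stretched. The transition state as a whole should be central.

Each of these claims needs its own number, so the geometry comes up for inspection. What happens to the carbon-oxygen bond? The calculation has C9-O7 at 1.45 Å at the reactant end of the path and C9-O7 at 2.13 Å at the transition state. The forecast of 2.00 Å for C9-O7 was 0.13 Å too short, which counts as a hit.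

The bond that H4 gives up is the next thing to check, with H4-C4 at 1.10 Å at the reactant end of the path and H4-C4 at 1.23 Å at the transition state. The forecast of 1.37 Å for H4-C4 was 0.14 Å too long.

And the sulfur end of the transfer? The computed path has H4-S2 at 1.82 Å and H4-S2 at 1.35 Å at the product end of the path.

Lengths of different bonds need a common yardstick before they can be compared. By bond order is meant the Wiberg bond order in the IAO basis, by charge the IAO charge. How many stages does the path have? Along the path the bonds change in one stage. At the saddle point the three drawn bonds stand at an H4-S2 bond order of 0.31 at the transition state, an H4-C4 bond order of 0.59 and a C9-O7 bond order of 0.25. The ring also holds a C4-C9 bond order of 1.29, an O7-C3 bond order of 1.51 and a C3-S2 bond order of 1.27. The bond order of H4-C4 at the transition state, 0.59, is larger than that of C9-O7, 0.25.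

Does the charge on the atoms of the ring tell anything further? The oxygen has O7 with a charge of -0.31 e at the reactant end of the path and O7 with a charge of -0.44 e at the transition state. The sulfur has S2 with a charge of -0.19 e at the reactant end of the path and S2 with a charge of -0.18 e at the transition state.

Raw orders still leave open how far each bond has travelled between its two ends. C9-O7 stands at 71% of its change in bond order, while H4-C4 stands at 36% of its change in bond order and H4-S2 stands at 31% of its change in bond order. C9-O7 is further along than H4-C4 at the transition state, and C9-O7 is further along than H4-S2 at the transition state. The three forming and breaking bonds have made 46% of their change in bond order on average at the transition state. The blind forecast that the transition state would be central holds: the transition state is central.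

That leaves the energy, and an energy means nothing until its reference is fixed. Unless the sentence names something else, read every energy as electronic energy at B3LYP-D3(BJ)/def2-SVP in the gas phase and every barrier as measured from the minimum at the reactant end of the path.

Does the step give anything back by the end of the path? The calculation arrives at a reaction energy that comes to -5.2 kcal/mol between the minima at the two ends of the path, in electronic energy at B3LYP-D3(BJ)/def2-SVP in the gas phase.

Does the surrounding medium move the height of the pass? The barrier, counted from the reactant at its lowest located minimum, falls by 1.1 kcal/mol on the way from the gas phase into the SMD (solvation model based on density) continuum model of acetonitrile, at B3LYP-D3(BJ)/def2-SVP, in electronic energy. The barrier, counted from the reactant at its lowest located minimum, moves by 0.5 kcal/mol on the way from the gas phase into the SMD (solvation model based on density) continuum model of toluene, at B3LYP-D3(BJ)/def2-SVP, in electronic energy: the two values count as about the same.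

How much of the height depends on the method chosen? Four levels have to be looked at, one at a time. One of them gives a barrier that comes to 36.8 kcal/mol above the minimum at the reactant end of the path, in electronic energy at M06-2X/def2-TZVP//B3LYP-D3(BJ)/def2-SVP in the gas phase. Another gives a barrier that comes to 35.1 kcal/mol above the minimum at the reactant end of the path, in electronic energy at ωB97M-V/def2-TZVP//B3LYP-D3(BJ)/def2-SVP in the gas phase. The next gives a barrier that comes to 34.4 kcal/mol above the minimum at the reactant end of the path, in electronic energy at ωB97X-D/def2-SVP//B3LYP-D3(BJ)/def2-SVP in the gas phase. Last comes a barrier that comes to 27.7 kcal/mol above the minimum at the reactant end of the path, in electronic energy at B3LYP-D3(BJ)/def2-SVP in the gas phase. The blind forecast of 34.0 kcal/mol for the barrier in electronic energy above the minimum at the reactant end of the path at B3LYP-D3(BJ)/def2-SVP in the gas phase was 6.3 kcal/mol too high.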